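Question: in the step `O=[N+]([O-])c1ccc([C:7]#[N+:9][CH2-:2])cc1.FC(F)(F)[C:1]#[CH:3]>>O=[N+]([O-])c1ccc([C:7]2=[N:9][CH2:2][CH:3]=[C:1]2C(F)(F)F)cc1`, which bonds change between which atoms, and what barrier does the calculation give?

The bonds to make are C7-C1 and C2-C3, and the list of bonds to break is empty. The step drawn here, read from left to right, is a 1,3-dipolar cycloaddition of a nitrile ylide to an alkyne.

In the ylide `O=[N+]([O-])c1ccc([C:7]#[N+:9][CH2-:2])cc1`, C7 carries a benzene ring with a nitro group at the para position and is triple-bonded to N9. N9 bears the formal positive charge and is bonded to C2, a methylene end that bears the formal negative charge. C7 and C2 are the two ends of the three-atom chain C7, N9, C2 across which the alkyne adds. The alkyne `FC(F)(F)[C:1]#[CH:3]` has a terminal triple bond C1-C3: C1 bears the trifluoromethyl group and C3 bears one hydrogen. At the saddle point the reacting atoms form a ring of five atoms. As drawn, C7-N9 drops to a double bond and C1-C3 drops to a double bond. The product `O=[N+]([O-])c1ccc([C:7]2=[N:9][CH2:2][CH:3]=[C:1]2C(F)(F)F)cc1` holds a new five-membered ring of C7, N9, C2, C3 and C1, in which C7 bears the aryl group, C1 the trifluoromethyl group, C3 one hydrogen and C2 two hydrogens, and the formal charges on N9 and C2 are gone.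

Counted from the complex of the two partners: electronic energies, gas phase, geometries from B3LYP-D3(BJ)/def2-SVP throughout. This step's barrier is 3.6 kcal/mol at B3LYP-D3(BJ)/def2-SVP and 4.1 kcal/mol at B3LYP-D3(BJ)/def2-TZVP: it moves by +0.5 kcal/mol. In its class 61 steps are computed alike, median move +0.4 kcal/mol; eight of ten are found in the span from -0.1 kcal/mol to +0.6 kcal/mol: this step lies inside that span. The class's median move is small, +0.4 kcal/mol, so it is the allowance that counts; for a next step computed alike, put the B3LYP-D3(BJ)/def2-TZVP barrier at the B3LYP-D3(BJ)/def2-SVP barrier plus the class's median, allowance 0.5 kcal/mol: no fewer than eight of ten counted steps lay within the allowance. By themselves this step's two barriers differ by 0.5 kcal/mol; counting the median in, the sum is 4.0 kcal/mol, the distance 0.1 kcal/mol: within the allowance. This step is one of the 61 steps counted.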